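The groups at the reacting atoms can be read from the drawing: `[CH:6]#[N+:8][CH2-:2].CC(C)(C)C(=O)[CH:7]=[CH2:4]>>CC(C)(C)C(=O)[C@H:7]1[CH:6]=[N:8][CH2:2][CH2:4]1`. As drawn, from left to right, this step is a 1,3-dipolar cycloaddition of a nitrile ylide to an alkene. The left side holds two molecules. The nitrile ylide `[CH:6]#[N+:8][CH2-:2]` has three heavy atoms, and its two carbon atoms, C6 and C2, are the ones that take up new bonds. C6 bears one hydrogen; C2 is a methylene end with a formal negative charge, and the formal positive charge stands on N8. The alkene `[CH2:4]=[CH:7]C(=O)C(C)(C)C` is tert-butyl vinyl ketone. Its double bond C7-C4 has a methylene end at C4 and, at C7, one hydrogen and the carbonyl group, whose carbon bears the tert-butyl group. The right side holds one molecule, `CC(C)(C)C(=O)[C@H:7]1[CH:6]=[N:8][CH2:2][CH2:4]1`. Two bonds form: C6-C7 joins the hydrogen-bearing carbon of the ylide to the carbon that carries the carbonyl group, and C2-C4 joins the two methylene ends. C7-C4 drops to a single bond, and the triple bond of the ylide appears as a carbon-nitrogen double bond in the product. The new ring has five members: C7, C6, N8, C2 and C4. The product carries no formal charge, and C7 is a stereocentre drawn in one configuration, with the carbonyl group as its substituent outside the ring. For both reaction energies the reactant side's energy is taken off the product side's: a difference between the separate, relaxed molecules of the two sides; the class is one in which two molecules become one; geometries, harmonic frequencies and energies are all computed at B3LYP-D3(BJ)/def2-SVP in the gas phase. This step's reaction energy is -69.3 kcal/mol in electronic energy and -62.7 kcal/mol with zero-point energy: a correction of +6.6 kcal/mol. The correction is a change in zero-point energy, the energy that every vibration keeps even at absolute zero: two molecules end as one, so free motion has turned into further vibrations, and the product side holds more zero-point energy. Whatever the class, over 22,029 computed steps in which two molecules become one, the largest with 28 non-hydrogen atoms, around a median of +4.5 kcal/mol, four in five of the corrections lie from +3.4 kcal/mol to +5.6 kcal/mol; so a step of no known class is estimated by its electronic reaction energy plus 4.5 kcal/mol, with 1.1 kcal/mol as the margin. That count is mostly of cycloadditions, though, and a whole class of any kind can lie outside its margin. Counting this class alone, 262 steps give a median correction of +6.1 kcal/mol, four in five between +5.6 kcal/mol and +6.6 kcal/mol; the step told here stands at the upper end of that range. Knowing the class sharpens the estimate: add 6.1 kcal/mol to the electronic reaction energy of a further step to reach the one with zero-point energy, margin 0.5 kcal/mol, that range's farthest reach from its median; such a margin covers the correction alone and says nothing of how accurate either reaction energy is. For this step the count of molecules alone leads to -64.8 kcal/mol, the calculation to -62.7 kcal/mol: a gap of 2.1 kcal/mol, outside the count's margin of 1.1 kcal/mol. The class's rule, worked likewise: -69.3 kcal/mol plus 6.1 kcal/mol gives -63.2 kcal/mol, 0.5 kcal/mol from the computed -62.7 kcal/mol, inside the class's margin of 0.5 kcal/mol; the nearer estimate is the class's.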